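`C[N:7]1[C:1](=[O:6])[C:3](=O)[CH:4]=[C:8]1c1cc(F)cc(F)c1`

Look at what sits around the atoms that will react. N7 carries a methyl group, C8 carries the difluorophenyl ring, C1 carries its carbonyl oxygen O6, and C3 carries a carbonyl oxygen of its own, so you have two carbonyl carbons side by side. C4 holds a hydrogen and stands between C3 and C8. The reactant is a five-membered ring. Here is the step as drawn: `C[N:7]1[C:1](=[O:6])[C:3](=O)[CH:4]=[C:8]1c1cc(F)cc(F)c1>>C/[N:7]=[C:8](\c1cc(F)cc(F)c1)[CH:4]=[C:3]=O.[C-:1]#[O+:6]`. The step drawn here, read from left to right, is a loss of carbon monoxide from a pyrrole-2,3-dione to an imidoylketene.

What changes in the drawing? N7-C1 and C1-C3 break, and C1 leaves with O6. N7-C8 rises to a double bond, C3-C4 rises to a double bond, C1-O6 rises to a triple bond, and C4-C8 drops to a single bond.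

What would you expect from the structures alone? The forecaster reasoned that C1-C3 would be weak because it joined two carbonyl carbons. The forecaster expected N7-C1 to resist stretching because the nitrogen lone pair would donate into the carbonyl. C1-C3 should therefore lengthen first and be largely broken at the transition state, while N7-C1 should stay only modestly stretched. N7-C1 should then give way beyond the saddle point in a distinct phase, so the path should run in two stages. The transition state should sit about midway, since one bond would be mostly gone and the other mostly intact. The forecaster reasoned that the weak bond and the stabilized imidoylketene would keep the cost moderate.

Now to the calculation. The level is B3LYP-D3(BJ)/def2-SVP in the gas phase and the energies are given in electronic energy, unless something else is named; a barrier is counted from the minimum at the reactant end of the path. Bond orders are Wiberg bond orders in the IAO basis.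

Keep your eye on C1 and its two ring bonds, N7-C1 and C1-C3: 1% into the stretch of the path in which the bonds change, the electronic energy at B3LYP-D3(BJ)/def2-SVP in the gas phase stands at 8.4 kcal/mol above the minimum at the reactant end of the path; N7-C1 is 1.42 Å long (bond order 1.07), C1-C3 is 1.71 Å long (0.78).

Do N7-C1 and C1-C3 change together or one after the other? The blind forecast that C1-C3 would change before N7-C1 along the path has the numbers leaning its way: they put C1-C3 ahead early on, though not by enough on every measure for a firm call.

Where does the transition state lie? The transition state comes at 56% of the stretch of the path in which the bonds change. Take the same two bonds, N7-C1 and C1-C3, at that point: 56% into the stretch of the path in which the bonds change, the electronic energy at B3LYP-D3(BJ)/def2-SVP in the gas phase stands at 44.7 kcal/mol above the minimum at the reactant end of the path; N7-C1 is 2.09 Å long (bond order 0.32), C1-C3 is 2.28 Å long (0.24). N7-C1 is thus longer and further broken at the transition state than the forecaster expected. At 56% of that stretch the path is not yet at its end: the energy there lies 7.5 kcal/mol above the minimum at the product end of the path. The calculation gives a reaction energy of 37.2 kcal/mol in electronic energy between the minima at the two ends of the path at B3LYP-D3(BJ)/def2-SVP in the gas phase.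

How high is the climb, then? The climb comes out as a barrier of 42.8 kcal/mol in electronic energy above the minimum at the reactant end of the path at ωB97M-V/def2-TZVP//B3LYP-D3(BJ)/def2-SVP in the gas phase and as a barrier of 44.7 kcal/mol in electronic energy above the minimum at the reactant end of the path at B3LYP-D3(BJ)/def2-SVP in the gas phase. The blind forecast of 33.0 kcal/mol for the barrier in electronic energy above the minimum at the reactant end of the path at B3LYP-D3(BJ)/def2-SVP in the gas phase came out 11.7 kcal/mol too low.

Turning to the position of the saddle point, the blind forecast that the transition state would be central does not hold: the two breaking bonds have made 73% of their change in bond order at the transition state, on average: by that measure (under 40% early, over 60% late) it is late; where it lies on the way, in per cent of the stretch, is another measure. The blind forecast that the path would run in two stages does not hold: the path runs in one stage. This step's reaction energy is better taken from ωB97M-V/def2-TZVP, which on the same geometries gives +28.1 kcal/mol.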